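Study notes on one step, drawn as `c1ccc([N+:8](=[CH2:2])[O-:1])cc1.O=C1OC[CH:7]=[CH:6]1>>O=C1OC[C@H:7]2[O:1][N:8](c3ccccc3)[CH2:2][C@@H:6]12`.

First thing the forecaster thought on seeing the structures: a dipole running from O1 through N8 to C2 should add across the double bond of the lactone. The step drawn here, read from left to right, is a 1,3-dipolar cycloaddition of a nitrone to an alkene. For the record, partner A is `[CH2:2]=[N+:8]([O-:1])c1ccccc1`, which bears O1, C2 and N8, and partner B is `O=C1[CH:6]=[CH:7]CO1`, which bears C6 and C7.

Reading the drawing before any number: C2-C6 and O1-C7 are the two bonds that form. The new ring holds O1, N8, C2, C6 and C7, five atoms, and it shares C6 and C7 with the lactone ring. C2-N8 drops to a single bond, and C6-C7 drops to a single bond as well. N8 carries the phenyl group on both sides of the arrow. C6 is joined to the carbonyl carbon, and C7 is joined to the ring methylene that bears the ester oxygen.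

Now the forecaster's line of thought. The forecaster mistook C6 for the electron-poor end of the alkene, which in this conjugated lactone is the β carbon, C7. The forecaster reasoned that C2 should engage C6 most strongly. The forecaster argued that the phenyl group on N8 would leave O1 somewhat less eager to bond. By the same mistake, C7 was thought to be the less activated carbon, though it is the more electrophilic of the two. The forecaster concluded that C2-C6 should be clearly shorter than O1-C7 at the transition state. The forecaster judged the barrier from the simple methylene end of the dipole and from the conjugation of the alkene with the carbonyl. The forecaster expected an early transition state because the reaction should be strongly exothermic and both new bonds should still be long.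

Now for the calculation. The transition state studied here is exo, with the ring that holds C6 and C7 pointing away from N8, the dipole's middle atom. The saddle point has a single imaginary frequency of 364i cm-1, and the path has a single stage. In that mode, C2-C6 makes up 62% of the stretching of the two forming bonds in the imaginary mode, and O1-C7 makes up 38% of the stretching of the two forming bonds in the imaginary mode.

Bond lengths next. The optimised structure places C2-C6 at 2.21 Å at the transition state; the forecast of 2.15 Å for C2-C6 came out 0.06 Å too short, which counts as a hit. Over at the oxygen, the same structure has O1-C7 at 2.06 Å, and the forecast of 2.40 Å for O1-C7 came out 0.34 Å too long. The guess that C2-C6 would be clearly shorter than O1-C7 did not hold. For comparison, the closed ring has C2-C6 at 1.55 Å at the product end of the path and O1-C7 at 1.44 Å.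

How far have the bonds come? By bond order is meant the Wiberg bond order in the IAO basis, by charge the IAO charge, at B3LYP-D3(BJ)/def2-SVP. The bond order of C2-C6 at the transition state, 0.36, and that of O1-C7, 0.36, are about the same. Around the new ring, the saddle point also has a bond order of 1.37 for C2-N8 at the transition state, a bond order of 1.44 for C6-C7 and a bond order of 1.19 for N8-O1. C2-C6 has covered 37% of the way to its product bond order, and O1-C7 has covered 38% of the way to its product bond order. O1-C7 and C2-C6 are about equally far along at the transition state. The two forming bonds have made 37% of their change in bond order on average at the transition state. The blind forecast that the transition state would be early holds: this is an early transition state.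

Next come the orbitals and the charge on each partner, and then the energies. Bookkeeping for everything that follows: barriers are counted from the separated molecules; unless something else is named they are given in electronic energy with zero-point energy, in the gas phase, at ωB97M-V/def2-TZVP//B3LYP-D3(BJ)/def2-SVP. Across the two partners, the gap from the HOMO of partner A to the LUMO of partner B at B3LYP-D3(BJ)/def2-SVP, 4.7 eV, is smaller than the gap from the HOMO of partner B to the LUMO of partner A at B3LYP-D3(BJ)/def2-SVP, 6.0 eV. Partner A has given up 0.04 e of charge at the transition state, and partner B has taken up 0.04 e of charge at the transition state.

The two ends of the step are separated by a reaction energy of -33.1 kcal/mol in electronic energy with zero-point energy between the separate, relaxed molecules of the two sides at ωB97M-V/def2-TZVP//B3LYP-D3(BJ)/def2-SVP in the gas phase.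

Last item in these notes is the height of the saddle point. The calculation gives a barrier of 5.8 kcal/mol in electronic energy with zero-point energy above the separated molecules at ωB97M-V/def2-TZVP//B3LYP-D3(BJ)/def2-SVP in the gas phase. The blind forecast of 16.0 kcal/mol for the barrier in electronic energy with zero-point energy above the separated molecules at ωB97M-V/def2-TZVP//B3LYP-D3(BJ)/def2-SVP in the gas phase came out 10.2 kcal/mol too high.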